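`C[Si](C)(C)C/[C:3](=[C:1](\C)[CH3:8])[CH:9]=[O:2]`

What has to be made and what has to be broken among H8-O2 and H8-C8? Read it off the reaction as drawn: `C[Si](C)(C)C/[C:3](=[C:1](\C)[CH3:8])[CH:9]=[O:2]>>C[Si](C)(C)C/[C:3]([C:1](C)=[CH2:8])=[CH:9]/[OH:2]`. The step drawn here, read from left to right, is a [1,5] sigmatropic shift of hydrogen from a methyl group, cis to the carbonyl group, to the oxygen of an enone or enal, giving a dienol. On the left you have an aldehyde: C9 carries O2 in its carbonyl group, one hydrogen, and C3. What stands at C3? A double bond to C1 and a trimethylsilylmethyl group. And at C1? Two methyl groups, one of them C8, the carbon that carries H8. Now watch H8: it passes from C8 to O2, H8-C8 breaks and H8-O2 forms. What becomes of the bonds between the heavy atoms? C8-C1 rises to a double bond, and C3-C9 rises to a double bond. C1-C3 drops to a single bond, and C9-O2 drops to a single bond. What do you have on the right, then? A dienol, in which O2 is the oxygen of a hydroxyl group on C9, C9 has one hydrogen beside it, and C8 is a methylene end with two hydrogens. Nothing was optimised in a solvent model: the gas-phase geometries are kept, and the energy in such a model is computed on them as they are; the zero of every barrier is the reactant at its lowest located minimum; barriers are told in electronic energy, at B3LYP-D3(BJ)/def2-SVP. In the gas phase this step's barrier is 27.6 kcal/mol; in a conductor-like polarizable continuum model of acetonitrile it is 28.5 kcal/mol, a shift of +0.9 kcal/mol with the change of medium. Looking at all 169 counted steps of this class, the median shift of the barrier is +1.1 kcal/mol; eight of ten lie between +0.7 kcal/mol and +1.5 kcal/mol; this step is one of the counted; it lies within that span. Should a further step of the class come up, the barrier in the gas phase plus 1.1 kcal/mol serves as the estimate of the one in the conductor-like model of acetonitrile, in most cases within 0.4 kcal/mol, the farthest that the span runs from its median; the margin tells how well the one medium's barrier can stand in for the other's, nothing on the continuum model's accuracy. Taking this step as the case, 27.6 kcal/mol plus 1.1 kcal/mol is 28.7 kcal/mol; the barrier computed in the conductor-like model of acetonitrile is 28.5 kcal/mol, a distance of 0.2 kcal/mol, inside the margin; the barrier in the gas phase, left as it is, lies 0.9 kcal/mol from the value computed in the conductor-like model of acetonitrile.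

How often such an estimate holds was counted on some computed cases of the class; for further cases it may hold less often.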